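Next to the azide nitrogens stands a methylene carrying a cyano group, and the triple bond carries an ethyl group at one end and a methyl group at the other: `N#CC[N:6]=[N+:4]=[N-:3].CC[C:2]#[C:9]C>>CC[c:2]1[n:3][n:4][n:6](CC#N)[c:9]1C`. The step drawn here, read from left to right, is a 1,3-dipolar cycloaddition of an azide to an alkyne.

What are the molecules on each side? On the left stand two: `N#CCN=[N+]=[N-]`, an azide with a chain of three nitrogens, and `CC#CCC`, an alkyne with five carbons. On the right stands one, `CCc1nnn(CC#N)c1C`, a triazole: a five-membered ring of three nitrogens and two carbons.

Which atom is which? N6 is the azide nitrogen bonded to the methylene, N4 is the central nitrogen with the positive formal charge, and N3 is the terminal nitrogen with the negative formal charge and no substituent. C2 bears the ethyl group and C9 bears the methyl group.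

Which bonds are new? N6-C9 forms and N3-C2 forms, and these two new bonds close the ring.

Which bonds are gone? None is gone outright: C9-C2, drawn triple in the alkyne, and N6-N4 and N4-N3, drawn double in the azide, stand as ring bonds in the product, and the product is drawn without formal charges.

By reaction energy is meant the difference between the separate, relaxed molecules of the two sides; the comparison is of electronic energies in the gas phase; the geometries come from B3LYP-D3(BJ)/def2-SVP and stay the same at both levels. At M06-2X/def2-TZVP this step's reaction energy is -69.6 kcal/mol; at ωB97M-V/def2-TZVP it is -73.6 kcal/mol; the shift is -4.0 kcal/mol. In this class, with 427 steps counted, shifts run from -4.5 kcal/mol to -3.1 kcal/mol in eight cases of ten, with a median of -3.5 kcal/mol; among those counted, this step lies inside that span. With a further step of this class in hand, take 3.5 kcal/mol off the value at M06-2X/def2-TZVP, and the result estimates that step's reaction energy at ωB97M-V/def2-TZVP, give or take 1.0 kcal/mol, as far as that span reaches from the median; what the margin covers is the shift's spread among the counted steps, not the error of either level. This step by the rule: -69.6 kcal/mol less 3.5 kcal/mol comes to -73.1 kcal/mol; the calculation at ωB97M-V/def2-TZVP has -73.6 kcal/mol, a gap of 0.5 kcal/mol, inside the margin.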